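In `CC[S:8]Cc1ccco1.C[C:1](=[O:6])[O:4][OH:3]>>CC[S@@:8](Cc1ccco1)=[O:3].C[C:1]([OH:6])=[O:4]` two bonds have to form, S8-O3 and H3-O6, and two have to break, O3-H3 and O3-O4. On the left side, S8 is a sulfur with two carbon neighbours: an ethyl group and a methylene link to a five-membered ring that holds one oxygen. In the peracid, O3 carries H3 and is joined to O4, and O4 is bonded to C1, which also bears a methyl group and a double bond to O6. On the right side, S8 carries O3 as its new oxygen, the former H3 stands on O6, and C1 is the carbon of a carboxylic acid. As drawn, O4-C1 rises to a double bond and C1-O6 drops to a single bond.

As drawn, from left to right, this step is an oxidation of a sulfide or thiophene at sulfur by a peracid.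

The barrier is computed for the neutral sulfide and the neutral peracid in the gas phase, so it gives no rate, and this step alone does not show how a sulfide compares with its sulfoxide.

The path comes next, read from the reactant end. Here the level is B3LYP-D3(BJ)/def2-SVP in the gas phase, the energies are given in electronic energy and a barrier is counted from the complex of the two partners, unless something else is named. Further, the charges are IAO charges and the bond orders are of Wiberg's kind, in the IAO basis. The path runs in one stage. The atoms to watch are S8 and O3, which have to meet, O3 and O4, which have to part, and H3, which has to pass from O3 to O6. Once 3% of the stretch of the path in which the bonds change lies behind, the electronic energy at B3LYP-D3(BJ)/def2-SVP in the gas phase has come to 9.6 kcal/mol above the complex of the two partners; S8-O3 measures 2.52 Å (bond order 0.10), H3-O6 measures 1.81 Å (0.08), O3-H3 measures 0.99 Å (0.76), O3-O4 measures 1.49 Å (0.88).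

Where on this path does the transition state lie? The transition state is reached at 37% of the stretch of the path in which the bonds change. How high does it stand? The climb comes out as a barrier of 15.0 kcal/mol at B3LYP-D3(BJ)/def2-SVP in the gas phase, in electronic energy, above the complex of the two partners. Beside it stands a barrier of 22.0 kcal/mol at ωB97M-V/def2-TZVP//B3LYP-D3(BJ)/def2-SVP in the gas phase, in electronic energy, above the complex of the two partners.

How far have the bonds changed at that point? At the transition state the four forming and breaking bonds stand, on average, at 26% of their change in bond order; under 40% counts as early and over 60% as late, so it is early; the per cent of the stretch measures something else, the place on the way. Of the two bonds that O3 has to lose, which has come further at the transition state? O3-O4 is further along than O3-H3 at the transition state. And how does S8-O3, the bond that O3 has to gain, stand against O3-H3? At the transition state, S8-O3 is further along than O3-H3.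

Do the bonds change together or one after the other? Along the path O3-H3 lags behind O3-O4, and along the path O3-H3 lags behind S8-O3. What of the two bonds at H3, O3-H3 and H3-O6? Along the path H3-O6 and O3-H3 change together. Where does each bond reach the middle of its change? Of the bonds that break, O3-O4 reaches half of its change at 39% of the stretch of the path in which the bonds change, and O3-H3 reaches half of its change at 91% of that stretch. Of the bonds that form, S8-O3 reaches half of its change at 51% of that stretch, and H3-O6 reaches half of its change at 88% of that stretch.

Turn again to S8 and O3, then to H3 and O6. Once 99% of the stretch of the path in which the bonds change lies behind, the electronic energy at B3LYP-D3(BJ)/def2-SVP in the gas phase has come to 16.4 kcal/mol below the complex of the two partners; S8-O3 measures 1.61 Å (bond order 1.08), H3-O6 measures 1.10 Å (0.61), O3-H3 measures 1.48 Å (0.24), O3-O4 measures 2.35 Å (0.02).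

The point at 99% of that stretch is not the path's end: its energy stands 25.3 kcal/mol above the minimum at the product end of the path. The calculation gives a -41.7 kcal/mol reaction energy at B3LYP-D3(BJ)/def2-SVP in the gas phase, in electronic energy, between the minima at the two ends of the path. A basis as small as def2-SVP describes oxidised sulfur poorly. B3LYP-D3(BJ)/def2-SVP puts this step's reaction energy too high: on the same geometries ωB97M-V/def2-TZVP gives -52.0 kcal/mol.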